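In `CC(=O)c1ccc([C:8]2=[CH:3][C@@H:4]3O[C@H:7]2[CH:2]=[CH:9]3)cc1>>CC(=O)c1ccc([C:8]#[CH:3])cc1.o1[cH:4][cH:9][cH:2][cH:7]1` two bonds have to break, C4-C3 and C7-C8, and the other changes lie between atoms that are already joined. The step drawn here, read from left to right, is a retro-Diels-Alder loss of an alkyne from a 7-oxanorbornadiene to a furan. The reactant, `CC(=O)c1ccc([C:8]2=[CH:3][C@H:4]3[CH:9]=[CH:2][C@@H:7]2O3)cc1`, is a bridged bicycle whose bridgehead carbons are C4 and C7. Three bridges link these two carbons: one oxygen atom, the two-carbon bridge of C3 and C8, and the two-carbon bridge of C9 and C2. Each carbon bridge is drawn with a double bond, C8-C3 in the one and C9-C2 in the other. C4 and C7 bear one hydrogen each, as do C3, C2 and C9. C8 bears no hydrogen; its substituent is a benzene ring, and that ring carries an acetyl group para to C8. One product, `[CH:3]#[C:8]c1ccc(C(C)=O)cc1`, is a terminal alkyne made up of C8 and C3 with the acetyl-bearing aryl group on C8. C8-C3 is a triple bond there, and C3 is the terminal carbon with its hydrogen. The other product, `[cH:2]1[cH:9][cH:4]o[cH:7]1`, is a five-membered ring with one oxygen atom. Its atoms are the former bridging oxygen, C4, C9, C2 and C7, in that sequence round the ring. Neither product holds a bond between atoms that were unbonded in the reactant. In the ring, C4-C9 rises to a double bond, C2-C7 rises to a double bond, and C9-C2 drops to a single bond. The energies are electronic, in the gas phase; both levels are run on one set of geometries, from B3LYP-D3(BJ)/def2-SVP; a reaction energy is the difference between the separate, relaxed molecules of the two sides. For this step the calculation gives a reaction energy of 5.1 kcal/mol at B3LYP/def2-SVP and of 12.6 kcal/mol at B3LYP-D3(BJ)/def2-SVP; the shift is +7.5 kcal/mol. For this class (242 counted steps), shifts run from +5.5 kcal/mol to +10.2 kcal/mol in eight cases of ten, with a median of +7.0 kcal/mol; this step, one of those counted, lies inside that span. As to a further step of the class, the class's rule gives that step's reaction energy at B3LYP-D3(BJ)/def2-SVP as the one at B3LYP/def2-SVP plus 7.0 kcal/mol, give or take 3.2 kcal/mol (how far that span reaches from its median); the margin tells how well the one level can stand in for the other in this class, not how accurate either is. On this step: 5.1 kcal/mol plus 7.0 kcal/mol gives 12.1 kcal/mol; at B3LYP-D3(BJ)/def2-SVP the calculation gives 12.6 kcal/mol; the two values lie 0.5 kcal/mol apart, inside the margin.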